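`C[N+:8](=[CH2:2])[CH-:7][C:1](C(F)(F)F)=[C:4](C)[CH3:9]`

Notes to self on the seven-member hydrogen shift series. When the group on C1 changes, which other computed quantity goes along with the barrier?

Start from one member as drawn, the trifluoromethyl one: `C[N+:8](=[CH2:2])[CH-:7][C:1](C(F)(F)F)=[C:4](C)[CH3:9]>>C[N:8]([CH3:2])/[CH:7]=[C:1](/C(F)(F)F)[C:4](C)=[CH2:9]`. Walk along the chain of the reactant. C2 is a methylene end, double-bonded to N8, and N8 carries the formal plus charge and a methyl group. N8 is joined to C7, which carries the formal minus charge. C7 is joined to C1, C1 is double-bonded to C4, and C4 holds two methyl groups. One of those two is labelled C9, and H9 sits on it.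

What has to happen? H9 travels from one end of the chain to the other: H9-C9 breaks and H9-C2 forms. The drawn double bonds move as well. C9-C4 rises to a double bond, C1-C7 rises to a double bond, C4-C1 drops to a single bond and N8-C2 drops to a single bond. The product `[CH2:9]=[C:4](C)/[C:1](=[CH:7]\[N:8](C)[CH3:2])C(F)(F)F` has no formal charges left. C2 has become a methyl group on N8, and C9 a methylene end.

All seven members share this chain and these labels. What differs is the group on C1, two bonds from C9 and three from C2. That group touches neither atom that holds H9 at the two ends of the path. In every member the atom bound to C1 is carbon, and what that carbon carries sorts them. Acetyl, as in `C=[N+](C)[CH-]C(C(C)=O)=C(C)C`, and methoxycarbonyl, as in `C=[N+](C)[CH-]C(C(=O)OC)=C(C)C`, both put a carbon-oxygen double bond there. The cyano member has a carbon-nitrogen triple bond in that place. The trifluoromethyl member has a carbon with three fluorines. Methoxymethyl, ethyl and isopropyl attach through a carbon with hydrogens on it, and the methoxymethyl one also bears an oxygen.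

How high is the climb for each? Here the level is ωB97M-V/def2-TZVP//B3LYP-D3(BJ)/def2-SVP in the gas phase, energies are told in electronic energy and a barrier is measured from the reactant at its lowest located minimum, save where something else is named. Put the trifluoromethyl group beside acetyl first: the barrier in electronic energy above the reactant at its lowest located minimum at ωB97M-V/def2-TZVP//B3LYP-D3(BJ)/def2-SVP in the gas phase for the trifluoromethyl member, 5.8 kcal/mol, is lower than that for the acetyl member, 7.2 kcal/mol. Then methoxycarbonyl beside methoxymethyl: the barrier in electronic energy above the reactant at its lowest located minimum at ωB97M-V/def2-TZVP//B3LYP-D3(BJ)/def2-SVP in the gas phase for the methoxycarbonyl member, 4.8 kcal/mol, is lower than that for the methoxymethyl member, 7.1 kcal/mol. For the ethyl and cyano pair, the barrier in electronic energy above the reactant at its lowest located minimum at ωB97M-V/def2-TZVP//B3LYP-D3(BJ)/def2-SVP in the gas phase for the ethyl member, 7.5 kcal/mol, and that for the cyano member, 6.7 kcal/mol, are about the same. The isopropyl member remains, with a barrier for the isopropyl member of 7.6 kcal/mol in electronic energy above the reactant at its lowest located minimum at ωB97M-V/def2-TZVP//B3LYP-D3(BJ)/def2-SVP in the gas phase. Over all seven, the calculation has a range of 2.8 kcal/mol between the lowest and the highest value of the barrier in electronic energy above the reactant at its lowest located minimum at ωB97M-V/def2-TZVP//B3LYP-D3(BJ)/def2-SVP in the gas phase in the series.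

Where does H9 stand at the saddle point? By bond order is meant the Wiberg bond order in the IAO basis, at B3LYP-D3(BJ)/def2-SVP. The transition state is early in all seven members. Two members serve as samples for my notes. Methoxycarbonyl comes up here: H9-C2 has covered 28% of the way to its product bond order at the transition state of the methoxycarbonyl member, and H9-C9 has covered 29% of the way to its product bond order. The optimised structure has lengths of 1.57 Å for H9-C2 and 1.25 Å for H9-C9. Now the ethyl sample: H9-C2 has covered 35% of the way to its product bond order at the transition state of the ethyl member, and H9-C9 has covered 36% of the way to its product bond order. Its geometry shows lengths of 1.52 Å for H9-C2 and 1.28 Å for H9-C9.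

One quantity is left to line up, the reaction energy. The seven members stand in rising order of the reaction energy in electronic energy between the reactant and the product, each at its lowest located minimum at ωB97M-V/def2-TZVP//B3LYP-D3(BJ)/def2-SVP in the gas phase: the methoxycarbonyl member, -31.9 kcal/mol; the acetyl member, -30.0 kcal/mol; the trifluoromethyl member, -28.5 kcal/mol; the methoxymethyl member, -27.3 kcal/mol, and the cyano member, -27.1 kcal/mol, about the same; the ethyl member, -25.5 kcal/mol, and the isopropyl member, -24.6 kcal/mol, about the same.

Does the reaction energy go along with the barrier here?

Among the seven members, in eight of the nine pairs that differ in both, the lower barrier in electronic energy above the reactant at its lowest located minimum at ωB97M-V/def2-TZVP//B3LYP-D3(BJ)/def2-SVP in the gas phase goes with the lower reaction energy between the reactant and the product, each at its lowest located minimum, in the other one with the higher.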